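In `C[N-:6][N+:2]#[C:4]C(F)(F)F.C[C:5](C1CC1)=[CH2:9]>>C[N:6]1[N:2]=[C:4](C(F)(F)F)[CH2:9][C@:5]1(C)C1CC1` a methyl group sits on N6 and a trifluoromethyl group on C4, while C5 of the alkene carries a methyl group and a cyclopropyl group and C9 is a methylene end. Two bonds form, C4-C9 and N6-C5, while N2-C4 drops from a triple to a double bond and C9-C5 drops to a single bond. The product holds a five-membered ring. The step drawn here, read from left to right, is a 1,3-dipolar cycloaddition of a nitrile imine to an alkene.

From the structures alone, the trifluoromethyl group would be expected to lower the empty orbital of the nitrile imine. The forecaster reasoned that the cyclopropyl group would raise the filled orbital of the alkene. That pairing should narrow the controlling orbital gap and ease the addition. The forecaster expected a cost for bringing N6 onto a carbon already carrying two substituents. For the overall change, the forecaster argued that two new sigma bonds in place of two pi bonds should make the step strongly exothermic. It expected the two substituents on C5 to temper that release slightly.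

The setting, unless another is named: electronic energy, ωB97M-V/def2-TZVP//B3LYP-D3(BJ)/def2-SVP, the gas phase, with a barrier measured from the separated molecules. The climb to the saddle point comes out as a barrier of 5.9 kcal/mol at ωB97M-V/def2-TZVP//B3LYP-D3(BJ)/def2-SVP in the gas phase, in electronic energy, above the separated molecules. The blind forecast of 11.0 kcal/mol for the barrier in electronic energy above the separated molecules at ωB97M-V/def2-TZVP//B3LYP-D3(BJ)/def2-SVP in the gas phase came out 5.1 kcal/mol too high.

The same saddle point carries other numbers when the kind of energy changes. Zero-point energy is the vibrational energy that a molecule retains even at its lowest vibrational level. With that term the calculation arrives at a barrier of 6.4 kcal/mol at ωB97M-V/def2-TZVP//B3LYP-D3(BJ)/def2-SVP in the gas phase, in electronic energy with zero-point energy, above the separated molecules. Enthalpy comes next, with a barrier of 6.3 kcal/mol at ωB97M-V/def2-TZVP//B3LYP-D3(BJ)/def2-SVP in the gas phase, in enthalpy, above the separated molecules. The step to free energy brings a barrier of 19.0 kcal/mol at ωB97M-V/def2-TZVP//B3LYP-D3(BJ)/def2-SVP in the gas phase, in free energy (harmonic, 1 atm), above the separated molecules. The treatment of the low modes then gives a barrier of 20.0 kcal/mol at ωB97M-V/def2-TZVP//B3LYP-D3(BJ)/def2-SVP in the gas phase, in free energy (low modes after Grimme, 1 atm), above the separated molecules. A change of standard state leaves a barrier of 17.1 kcal/mol at ωB97M-V/def2-TZVP//B3LYP-D3(BJ)/def2-SVP in the gas phase, in free energy (harmonic, 1 M), above the separated molecules. With both refinements in place, the computed value is a barrier of 18.1 kcal/mol at ωB97M-V/def2-TZVP//B3LYP-D3(BJ)/def2-SVP in the gas phase, in free energy (low modes after Grimme, 1 M), above the separated molecules.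

All of these values start from the separated molecules. The partners also form a complex, a minimum at the reactant end of the path, and that complex is a starting point of its own. Counted from there, the climb is a barrier of 10.1 kcal/mol at ωB97M-V/def2-TZVP//B3LYP-D3(BJ)/def2-SVP in the gas phase, in electronic energy, above the complex of the two partners. The same zero yields a barrier of 10.6 kcal/mol at ωB97M-V/def2-TZVP//B3LYP-D3(BJ)/def2-SVP in the gas phase, in free energy (low modes after Grimme, 1 M), above the complex of the two partners. How far apart do the two zeros lie? Counted from the complex of the two partners the barrier in electronic energy at B3LYP-D3(BJ)/def2-SVP in the gas phase is 6.5 kcal/mol higher than counted from the separated molecules. Keep basis-set superposition in mind: with a double-zeta basis, partners that sit close use each other's basis functions, so the complex and the saddle point both come out a few kcal/mol too low relative to the separated molecules.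

What remains is where the step leads. The step has a -63.8 kcal/mol reaction energy at B3LYP-D3(BJ)/def2-SVP in the gas phase, in electronic energy, between the minima at the two ends of the path. It also has a -70.2 kcal/mol reaction energy at ωB97M-V/def2-TZVP//B3LYP-D3(BJ)/def2-SVP in the gas phase, in electronic energy, between the minima at the two ends of the path. The two sides show a -74.3 kcal/mol reaction energy at ωB97M-V/def2-TZVP//B3LYP-D3(BJ)/def2-SVP in the gas phase, in electronic energy, between the separate, relaxed molecules of the two sides. The blind forecast of -48.0 kcal/mol for the reaction energy in electronic energy between the separate, relaxed molecules of the two sides at ωB97M-V/def2-TZVP//B3LYP-D3(BJ)/def2-SVP in the gas phase came out 26.3 kcal/mol too high.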